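The groups on and next to the reacting atoms can be read straight from the drawing: `CC(C)(C)[S@:2](=[O:4])[S:1][CH2:3]c1ccco1>>CC(C)(C)[S:2][OH:4].c1coc([CH:3]=[S:1])c1`. The step drawn here, read from left to right, is a syn elimination of a thiosulfinate over five centres, giving a thiocarbonyl compound and a sulfenic acid. In the thiosulfinate `CC(C)(C)[S@:2](=[O:4])[S:1][CH2:3]c1ccco1`, S2 is a stereocentre as drawn, and it carries a tert-butyl group, a double bond to O4 and a single bond to S1. S1 is joined in turn to C3, a methylene carbon bonded to the furan ring at the ring carbon next to the ring oxygen. H3 is one of the two hydrogens on C3. The C3-H3 bond breaks and H3 passes from C3 to O4, where the H3-O4 bond forms. S1-S2 breaks, which parts the molecule into two products. C3-S1 rises to a double bond, and S2-O4 drops to a single bond. At the saddle point the reacting atoms S2, S1, C3, H3 and O4 form a ring of five atoms. The sulfenic acid `CC(C)(C)[S:2][OH:4]` is a chain of the tert-butyl group, S2, O4 and H3. The thiocarbonyl compound is `[S:1]=[CH:3]c1ccco1`, with one hydrogen and the furan ring on C3. A solvent model enters by single points alone, on the geometries optimised in the gas phase; the barriers told here are electronic energies, all at B3LYP-D3(BJ)/def2-SVP; a barrier is counted from the reactant at its lowest located minimum. In a conductor-like polarizable continuum model of acetonitrile this step's barrier is 15.6 kcal/mol; in the SMD (solvation model based on density) continuum model of acetonitrile it is 15.0 kcal/mol, and the shift is -0.6 kcal/mol. With 89 steps of this class counted, a median shift of -0.5 kcal/mol is found, and a span of -0.7 kcal/mol to -0.3 kcal/mol for eight of ten; this step, itself counted, lies within that span. Where a further step of this class comes in, to get the barrier in the SMD model of acetonitrile, take 0.5 kcal/mol off the one in the conductor-like model of acetonitrile, the margin being 0.2 kcal/mol (so far does the span reach from its median); no error of a continuum model is in that margin, only the spread of the shift. Worked through for this step, 15.6 kcal/mol less 0.5 kcal/mol equals 15.1 kcal/mol; the barrier computed in the SMD model of acetonitrile is 15.0 kcal/mol, a distance of 0.1 kcal/mol, inside the margin; with nothing taken off the gap would be 0.6 kcal/mol. Oxidised sulfur needs a larger basis than def2-SVP. On the same geometries the more reliable ωB97M-V/def2-TZVP puts this step's gas-phase barrier 10.7 kcal/mol higher than B3LYP-D3(BJ)/def2-SVP does.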